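On the left of `CCC(=O)/[C:4](C)=[S+:3]/[O-:8].c1coc([C:5]#[CH:2])n1>>CCC(=O)[C@:4]1(C)[S:3][O:8][C:5](c2ncco2)=[CH:2]1`, C4 carries a methyl group and a propanoyl group, whose carbonyl carbon is bonded directly to C4. C4 is doubly bonded to S3, which bears the formal positive charge and is joined to O8, which bears the formal negative charge. In the other molecule, C5 carries an oxazole ring, attached at the ring carbon between its oxygen and its nitrogen, and C2 at the other end of the triple bond carries a hydrogen.

As drawn, from left to right, this step is a 1,3-dipolar cycloaddition of a sulfine (a thiocarbonyl oxide) to an alkyne. This sulfine has two forms, and this step starts from the one with the larger group on carbon across from the oxygen; its barrier and reaction energy count from that form alone.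

Which bonds must change? Comparing the two sides of the drawing, C4-C2 forms and O8-C5 forms, and these two new bonds close a ring of five atoms: C4, S3, O8, C5 and C2. C4-S3 drops to a single bond. C2-C5 is triple on the left and double on the right. C4 ends with four different neighbours: the methyl group, the propanoyl group, S3 and C2.

At the saddle point the reacting atoms form a ring of five atoms. This saddle point is s-trans: the carbonyl group on C4 has its oxygen on the side of its bond to C4 away from the double bond C4-S3. The saddle point and the minima on both sides were optimised at B3LYP-D3(BJ)/def2-SVP, and each further level here is a single point on those structures.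

How high is the barrier to this step, and how much does that number differ from level to level? Here the level is B3LYP-D3(BJ)/def2-SVP in the gas phase, energies are told in electronic energy and a barrier is measured from the separated molecules, save where something else is named. Three further levels stand beside this one, taken one functional after another and, within the second functional, one basis set after another. To begin, going from B3LYP-D3(BJ)/def2-SVP to B3LYP/6-31G(d)//B3LYP-D3(BJ)/def2-SVP, in electronic energy in the gas phase, raises the barrier, counted from the separated molecules, by 7.7 kcal/mol. Next, going from B3LYP-D3(BJ)/def2-SVP to M06-2X/6-311+G(d,p)//B3LYP-D3(BJ)/def2-SVP, in electronic energy in the gas phase, raises the barrier, counted from the separated molecules, by 5.5 kcal/mol. Then, going from B3LYP-D3(BJ)/def2-SVP to M06-2X/def2-TZVP//B3LYP-D3(BJ)/def2-SVP, in electronic energy in the gas phase, raises the barrier, counted from the separated molecules, by 10.9 kcal/mol.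

What barrier stands at each level?

Keeping the structures of the saddle point and of the minima on both sides as B3LYP-D3(BJ)/def2-SVP gave them, the barrier in electronic energy above the separated molecules in the gas phase is 13.3 kcal/mol at B3LYP-D3(BJ)/def2-SVP, 21.0 kcal/mol at B3LYP/6-31G(d), 18.8 kcal/mol at M06-2X/6-311+G(d,p) and 24.2 kcal/mol at M06-2X/def2-TZVP.

What about the energy of the whole step, from the left side of the drawing to the right? The calculation returns a reaction energy of -62.0 kcal/mol at B3LYP-D3(BJ)/def2-SVP in the gas phase, in electronic energy, between the separate, relaxed molecules of the two sides. Beside it stands a reaction energy of -53.1 kcal/mol at B3LYP/6-31G(d)//B3LYP-D3(BJ)/def2-SVP in the gas phase, in electronic energy, between the separate, relaxed molecules of the two sides. The next in the same order is a reaction energy of -62.0 kcal/mol at M06-2X/6-311+G(d,p)//B3LYP-D3(BJ)/def2-SVP in the gas phase, in electronic energy, between the separate, relaxed molecules of the two sides. The last is a reaction energy of -51.7 kcal/mol at M06-2X/def2-TZVP//B3LYP-D3(BJ)/def2-SVP in the gas phase, in electronic energy, between the separate, relaxed molecules of the two sides.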